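Take the drawn reaction as the starting point: `O=[S@:6]1[CH2:2][CH:3]=[CH:9][C@H:8](c2ccc(Br)cc2)[O:5]1>>O=[S:6]=[O:5].Brc1ccc(/[CH:8]=[CH:9]\[CH:3]=[CH2:2])cc1`. On the left stands a six-membered ring. S6 carries one oxygen outside the ring and is bonded to O5 and to the methylene carbon C2. O5 is bonded to C8, which bears the para-bromophenyl group and one hydrogen. C2 is bonded to C3, C3 is double-bonded to C9, and C9 is bonded to C8. On the right, S6 and O5 stand in sulfur dioxide, and C2, C3, C9 and C8 form a diene with the aryl group on C8. Two bonds break, C2-S6 and C8-O5. C2-C3 and C9-C8 each rise to a double bond, C3-C9 drops to a single bond, and O5-S6 gains double-bond character.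

As drawn, from left to right, this step is a retro-hetero-Diels-Alder loss of sulfur dioxide from a sultine to a diene.

What has to be known next? How high is the saddle point between these two ends? And is "the barrier" one number at all, or does it depend on what is held fixed?

Any figure needs its terms stated. Here, the level is ωB97M-V/def2-TZVP//B3LYP-D3(BJ)/def2-SVP in the gas phase and the energies are given in electronic energy, unless something else is named; a barrier is counted from the reactant at its lowest located minimum. On those terms, the step faces a 25.9 kcal/mol barrier in electronic energy above the reactant at its lowest located minimum at ωB97M-V/def2-TZVP//B3LYP-D3(BJ)/def2-SVP in the gas phase.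

How much of that figure belongs to the chosen method? A fair test leaves the structures alone and changes the method and nothing else. Keeping the structures of the saddle point and of the minima on both sides as B3LYP-D3(BJ)/def2-SVP gave them, the barrier in electronic energy above the reactant at its lowest located minimum in the gas phase is 20.0 kcal/mol at B3LYP-D3(BJ)/def2-SVP, 25.8 kcal/mol at M06-2X/def2-TZVP, 21.3 kcal/mol at PBE0-D3(BJ)/def2-TZVP, 24.2 kcal/mol at ωB97X-D/def2-TZVP and 25.9 kcal/mol at ωB97M-V/def2-TZVP.

What is each change worth, measured from the method that produced the geometries? Three comparisons answer this. To begin with, in electronic energy in the gas phase, the change from B3LYP-D3(BJ)/def2-SVP to M06-2X/def2-TZVP//B3LYP-D3(BJ)/def2-SVP raises the barrier, counted from the reactant at its lowest located minimum, by 5.8 kcal/mol. Next, in electronic energy in the gas phase, the change from B3LYP-D3(BJ)/def2-SVP to PBE0-D3(BJ)/def2-TZVP//B3LYP-D3(BJ)/def2-SVP raises the barrier, counted from the reactant at its lowest located minimum, by 1.3 kcal/mol. Then, in electronic energy in the gas phase, the change from B3LYP-D3(BJ)/def2-SVP to ωB97X-D/def2-TZVP//B3LYP-D3(BJ)/def2-SVP raises the barrier, counted from the reactant at its lowest located minimum, by 4.2 kcal/mol.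

One variable remains to be tested: does a surrounding continuum move the count? Going from the gas phase to a conductor-like polarizable continuum model of acetonitrile at B3LYP-D3(BJ)/def2-SVP, in electronic energy, moves the barrier, counted from the reactant at its lowest located minimum, by 0.4 kcal/mol, which counts as about the same, and going from the gas phase to the SMD (solvation model based on density) continuum model of acetonitrile at B3LYP-D3(BJ)/def2-SVP, in electronic energy, moves the barrier, counted from the reactant at its lowest located minimum, by 0.6 kcal/mol, which counts as about the same. Going from the gas phase to a conductor-like polarizable continuum model of toluene at B3LYP-D3(BJ)/def2-SVP, in electronic energy, moves the barrier, counted from the reactant at its lowest located minimum, by 0.2 kcal/mol, which counts as about the same, and going from the gas phase to the SMD (solvation model based on density) continuum model of toluene at B3LYP-D3(BJ)/def2-SVP, in electronic energy, moves the barrier, counted from the reactant at its lowest located minimum, by 0.3 kcal/mol, which counts as about the same.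

Where does the step lead, once the saddle point is crossed? That question needs its own number.

The step has a reaction energy in electronic energy between the minima at the two ends of the path at B3LYP-D3(BJ)/def2-SVP in the gas phase that comes to 7.9 kcal/mol.

It has a reaction energy in electronic energy between the minima at the two ends of the path at ωB97M-V/def2-TZVP//B3LYP-D3(BJ)/def2-SVP in the gas phase that comes to 6.6 kcal/mol. This step's numbers are for its endo transition state.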